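`COc1ccc([CH:5]=[N+:1]=[N-:2])cc1.C[C:3]#[CH:4]`

Notes to self on the diazo plus alkyne ring closure. Bonds to make: C5-C4 forms and N2-C3 forms. Nothing is marked as breaking outright. The partners are `COc1ccc([CH:5]=[N+:1]=[N-:2])cc1` and `C[C:3]#[CH:4]`, and they end up as `COc1ccc([C@H:5]2[N:1]=[N:2][C:3](C)=[CH:4]2)cc1`.

Reading the drawings. C5 is the carbon that carries the methoxyphenyl ring and one hydrogen. It is drawn with a double bond to N1, and N1 carries the formal plus charge. N2 is the terminal nitrogen with the formal minus charge. In the alkyne, C3 bears the methyl group and C4 is the end with the hydrogen. So the carbon end of the diazo unit meets the unsubstituted alkyne carbon, and the terminal nitrogen meets the methyl-bearing one.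

Bookkeeping for the bonds already present. C5-N1 drops to a single bond. The C4-C3 triple bond is drawn as a double bond in the product. N1-N2 is drawn double on both sides, so I leave the drawing alone there. The product holds a five-membered ring made of C5, N1, N2, C3 and C4. C5 ends up with four different neighbours and is drawn as a stereocentre. The methoxy group and the benzene ring are drawn the same on both sides of the arrow.

At the saddle point the reacting atoms form a ring of five atoms.

Questions to carry along the path. Where do the atoms of the two new bonds stand near the start of the stretch in which the bonds change, and what is the energy there? Where on that stretch does the transition state lie? How long are C5-C4 and N2-C3 at that point, and what are their bond orders? How high is the barrier, and what does a second level make of it? Does the path show an intermediate?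

Conventions, written down once. For the energies: unless something else is named, an energy here is an electronic energy at B3LYP-D3(BJ)/def2-SVP in the gas phase, and a barrier is counted from the complex of the two partners. For the bonding numbers: bond orders are Wiberg bond orders in the IAO basis.

Start at the reactant end and look at the two gaps between the partners, carbon to carbon and nitrogen to carbon. In the calculation, at 1% of the stretch of the path in which the bonds change the electronic energy at B3LYP-D3(BJ)/def2-SVP in the gas phase is 10.1 kcal/mol above the complex of the two partners, with C5-C4 at 2.58 Å (bond order 0.06), N2-C3 at 2.63 Å (0.05).

Next thing to look at is the top of the profile, again through the same two contacts. On its location, the transition state lies at 31% of the stretch of the path in which the bonds change. The geometry belonging to it: at 31% of the stretch of the path in which the bonds change the electronic energy at B3LYP-D3(BJ)/def2-SVP in the gas phase is 18.4 kcal/mol above the complex of the two partners, with C5-C4 at 2.23 Å (bond order 0.30), N2-C3 at 2.32 Å (0.25). As a label for that position, judged by how far the bond changes have come, the transition state is early.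

On the question of an intermediate, the path runs in one stage.

For each new bond I also keep the midpoint marker. For the carbon-carbon contact, C5-C4 reaches half of its change at 44% of the stretch of the path in which the bonds change. For the nitrogen-carbon contact, N2-C3 reaches half of its change at 53% of that stretch.

Last, the height itself. The path's own top corresponds to a barrier of 18.4 kcal/mol in electronic energy above the complex of the two partners at B3LYP-D3(BJ)/def2-SVP in the gas phase. A single-point energy on the same geometries yields a barrier of 20.3 kcal/mol in electronic energy above the complex of the two partners at ωB97M-V/def2-TZVP//B3LYP-D3(BJ)/def2-SVP in the gas phase.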